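On seeing the two structures, the forecaster thought of a cycloaddition that would close a ring in a single event. The molecules are `CC(=O)[C:2]#[N+:4][O-:1]` and `[CH2:8]=[CH:7]CC#N`, and the product is `CC(=O)[C:2]1=[N:4][O:1][C@H:7](CC#N)[CH2:8]1`. As drawn, partner A is `CC(=O)[C:2]#[N+:4][O-:1]`, which bears O1, C2 and N4, and partner B is `[CH2:8]=[CH:7]CC#N`, which bears C7 and C8. The acetyl group stands on C2, the cyanomethyl group stands on C7, and C8 is a methylene end. Two new bonds are needed, C2-C8 and O1-C7, and none is broken. The product ring as drawn holds five atoms: O1, N4, C2, C8 and C7.

The forecaster reasoned that the acetyl group would make the carbon end of the oxide-bearing molecule its electrophilic site. It reasoned that this carbon end should therefore engage the alkene more strongly than the oxygen end would. The carbon-carbon contact was accordingly expected to be the tighter of the two at the saddle point, and the oxygen-carbon contact was expected to be the wider one. The forecaster judged that the cyanomethyl group would act only weakly through its saturated carbon, so that the alkene should behave like an ordinary monosubstituted one. For the barrier, the forecaster argued that the acetyl group should help. It also argued that the free energy should suffer from the freedom of motion that would be given up between the complex and the cyclic saddle point. Both new contacts were expected to remain long against the product bonds, with the alkene carbons hardly pyramidal and the three-atom unit only slightly bent. From this the forecaster concluded that the saddle point should lie on the early side of the path.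

The geometry comes before any energy. In the calculation, the path runs in one stage, and the reacting atoms form a ring of five atoms at the saddle point. The optimised saddle point has a C2-C8 distance of 2.18 Å at the transition state. On this carbon-carbon contact, the forecast of 2.18 Å for C2-C8 came out exactly right, which counts as a hit. The same bond ends with a C2-C8 distance of 1.50 Å at the product end of the path. The other contact to look at is the one from oxygen to the substituted alkene carbon, for which the saddle point shows an O1-C7 distance of 2.52 Å at the transition state. The forecast of 2.40 Å for O1-C7 came out 0.12 Å too short, which counts as a hit. At the end of the path this bond shows an O1-C7 distance of 1.46 Å at the product end of the path.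

How far has the bonding itself come at this geometry? A convention is needed here: by bond order is meant the Wiberg bond order in the IAO basis, at B3LYP-D3(BJ)/def2-SVP. On that scale the bond order of O1-C7 at the transition state, 0.16, is smaller than that of C2-C8, 0.28. Set against the product, C2-C8 has covered 28% of the way to its product bond order at the transition state, and O1-C7 has covered 18% of the way to its product bond order. The bonds already present in the partners can be read on the same scale: the analysis assigns a C2-N4 bond order of 2.06, a C8-C7 bond order of 1.70 and an N4-O1 bond order of 1.45. For the new bonds as a pair, the two forming bonds have made 23% of their change in bond order on average. As to the place of the saddle point on the path, the blind forecast that the transition state would be early holds: the saddle point is early.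

What remains is the energy, and its convention is stated once: unless something else is named, an energy here is a free energy (harmonic, 1 atm) at ωB97M-V/def2-TZVP on geometries from B3LYP-D3(BJ)/def2-SVP in the gas phase, and a barrier is counted from the complex of the two partners. The cost of reshaping each molecule is counted separately, and the electronic distortion energy of partner A at B3LYP-D3(BJ)/def2-SVP in the gas phase, 16.1 kcal/mol, is larger than that of partner B, 3.3 kcal/mol. Against these costs stands an electronic interaction energy of -15.6 kcal/mol between the two distorted partners at the transition state at B3LYP-D3(BJ)/def2-SVP in the gas phase. The frontier orbitals give a further view of the pairing, in which the gap from the HOMO of partner B to the LUMO of partner A at B3LYP-D3(BJ)/def2-SVP, 5.4 eV, is smaller than the gap from the HOMO of partner A to the LUMO of partner B at B3LYP-D3(BJ)/def2-SVP, 7.4 eV. From one end of the path to the other the computed profile has a reaction energy in free energy (harmonic, 1 atm) between the minima at the two ends of the path at ωB97M-V/def2-TZVP//B3LYP-D3(BJ)/def2-SVP in the gas phase that comes to -41.9 kcal/mol. The climb from the separated molecules comes out as a 3.9 kcal/mol barrier in electronic energy above the separated molecules at B3LYP-D3(BJ)/def2-SVP in the gas phase. Counted from the complex, the calculation finds a 17.2 kcal/mol barrier in free energy (harmonic, 1 atm) above the complex of the two partners at ωB97M-V/def2-TZVP//B3LYP-D3(BJ)/def2-SVP in the gas phase. With regard to this height, the blind forecast of 19.0 kcal/mol for the barrier in free energy (harmonic, 1 atm) above the complex of the two partners at ωB97M-V/def2-TZVP//B3LYP-D3(BJ)/def2-SVP in the gas phase came out 1.8 kcal/mol too high, which counts as a hit.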